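`C[B:8](C)[O:6][C:2](c1cc(F)cc(F)c1)=[CH2:7].[CH2:4]=[O:3]`

Change the group on C2 of a boron enol and let it add to formaldehyde: what happens to the barrier, and what else at the saddle point shifts along with it?

Start with one member as drawn, the 3,5-difluorophenyl case: `C[B:8](C)[O:6][C:2](c1cc(F)cc(F)c1)=[CH2:7].[CH2:4]=[O:3]>>C[B:8](C)[O:3][CH2:4][CH2:7][C:2](c1cc(F)cc(F)c1)=[O:6]`. Boron sits on O6 of the enol, C7 is the methylene end of the double bond, and formaldehyde brings C4 and O3. Two bonds form, C7-C4 and B8-O3, and one breaks, O6-B8. The rest of the skeleton reorganises with them: C2-O6 rises to a double bond, C7-C2 drops to a single bond, and O3-C4 drops to a single bond. The boron moves from one oxygen to the other. In all seven members the same atoms, B8, O6, C2, C7, C4 and O3, make up a ring of six atoms at the transition state.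

What changes is one group. It hangs on C2, an atom of that ring, and stays outside the ring itself. C2 is bonded directly to C7, the carbon that takes up the new bond, and to O6, the oxygen that gives up boron.

Six of the seven members carry a six-membered ring on C2. The plain case is the phenyl member, `[CH2:7]=[C:2]([O:6][B:8](C)C)c1ccccc1`. Fluorine marks two members: the 3,5-difluorophenyl member drawn above has two fluorines, and the pentafluorophenyl member, `[CH2:7]=[C:2]([O:6][B:8](C)C)c1c(F)c(F)c(F)c(F)c1F`, has one on every free ring carbon, including the two beside the point of attachment. A cyano group marks two more. In the 4-cyanophenyl member, `[CH2:7]=[C:2]([O:6][B:8](C)C)c1ccc(C#N)cc1`, it stands opposite the point of attachment, and in the 3-cyanophenyl member, `[CH2:7]=[C:2]([O:6][B:8](C)C)c1cccc(C#N)c1`, it stands one place round from there. The 4-pyridyl member, `[CH2:7]=[C:2]([O:6][B:8](C)C)c1ccncc1`, has a ring nitrogen in that opposite place. The dimethoxymethyl member, `[CH2:7]=[C:2]([O:6][B:8](C)C)C(OC)OC`, stands apart: C2 bears a single carbon with two methoxy groups and a hydrogen.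

How high does each member have to climb? Unless something else is named, an energy here is an electronic energy at ωB97M-V/def2-TZVP on geometries from B3LYP-D3(BJ)/def2-SVP in the gas phase and a barrier is counted from the separated molecules. Starting with the member drawn above and the phenyl member, the barrier in electronic energy above the separated molecules at ωB97M-V/def2-TZVP//B3LYP-D3(BJ)/def2-SVP in the gas phase for the 3,5-difluorophenyl member, 0.3 kcal/mol, and that for the phenyl member, 0.1 kcal/mol, are about the same. Next, for the ring with five fluorines and the ring with the nitrogen, the barrier in electronic energy above the separated molecules at ωB97M-V/def2-TZVP//B3LYP-D3(BJ)/def2-SVP in the gas phase for the pentafluorophenyl member, 1.5 kcal/mol, and that for the 4-pyridyl member, 0.6 kcal/mol, are about the same. The open-chain group goes beside the 4-cyanophenyl group: the barrier in electronic energy above the separated molecules at ωB97M-V/def2-TZVP//B3LYP-D3(BJ)/def2-SVP in the gas phase for the dimethoxymethyl member, 1.1 kcal/mol, and that for the 4-cyanophenyl member, 0.5 kcal/mol, are about the same. Still to place is a barrier for the 3-cyanophenyl member of 0.3 kcal/mol in electronic energy above the separated molecules at ωB97M-V/def2-TZVP//B3LYP-D3(BJ)/def2-SVP in the gas phase. Over the whole set the calculation finds a range of 1.4 kcal/mol between the lowest and the highest value of the barrier in electronic energy above the separated molecules at ωB97M-V/def2-TZVP//B3LYP-D3(BJ)/def2-SVP in the gas phase in the series.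

Now one quantity at the saddle point: how close has C7 come to C4? The members line up in rising order of the length of C7-C4 at the transition state: the pentafluorophenyl member, 2.47 Å; the dimethoxymethyl member, 2.56 Å; the 4-cyanophenyl member, 2.64 Å, and the 3-cyanophenyl member, 2.65 Å, and the 4-pyridyl member, 2.65 Å, and the 3,5-difluorophenyl member, 2.67 Å, about the same; the phenyl member, 2.75 Å.

How far has each bond got at the top of the climb? The bond orders are of Wiberg's kind, in the IAO basis, at B3LYP-D3(BJ)/def2-SVP. The transition state is early in all seven members. Take the phenyl member: C7-C4 stands at 10% of its change in bond order at the transition state of the phenyl member, and B8-O3 stands at 40% of its change in bond order. In the dimethoxymethyl member, C7-C4 stands at 17% of its change in bond order at the transition state of the dimethoxymethyl member, and B8-O3 stands at 45% of its change in bond order. The pentafluorophenyl member reads this way: C7-C4 stands at 21% of its change in bond order at the transition state of the pentafluorophenyl member, and B8-O3 stands at 49% of its change in bond order. And the bond being lost there? O6-B8 stands at 28% of its change in bond order. At the transition state of the pentafluorophenyl member, B8-O3 is further along than O6-B8.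

What about the distances from boron to its two oxygens at the saddle point? O6-B8 at the transition state of the phenyl member, 1.46 Å, is shorter than B8-O3, 1.73 Å. For the ring with five fluorines, B8-O3 at the transition state of the pentafluorophenyl member, 1.63 Å, is longer than O6-B8, 1.50 Å.

Then the overall energy change, from the enol and formaldehyde to the product. The phenyl product, `C[B:8](C)[O:3][CH2:4][CH2:7][C:2](=[O:6])c1ccccc1`, holds a ketone at C2 and boron on O3. For that member the calculation reaches a reaction energy of -35.2 kcal/mol in electronic energy between the separate, relaxed molecules of the two sides at ωB97M-V/def2-TZVP//B3LYP-D3(BJ)/def2-SVP in the gas phase for the phenyl member. The pentafluorophenyl product is `CB(C)OCCC(=O)c1c(F)c(F)c(F)c(F)c1F`, and its figure is a reaction energy of -33.5 kcal/mol in electronic energy between the separate, relaxed molecules of the two sides at ωB97M-V/def2-TZVP//B3LYP-D3(BJ)/def2-SVP in the gas phase for the pentafluorophenyl member.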